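Student: How high is the barrier for `c1(S)nnc(-c2ccc(OC)cc2)n1NC(C[N:3](C(C)C)C(C)C)=O.[CH3:5][Cl:2]>>CC([N+:3]([CH3:5])(CC(Nn1c(-c2ccc(cc2)OC)nnc1S)=O)C(C)C)C.[Cl-:2]`, and what do N3-C5 and C5-Cl2 look like at the transition state?

Tutor: Let us take it slowly, beginning with someone who saw only the structures. The forecaster reasoned that two neutral molecules would become an ammonium cation and a chloride anion, with the lone pair on N3 attacking C5 from the back. Look at the drawing with that in mind. N3 carries two isopropyl groups and a methylene next to the amide carbonyl, and C5 carries three hydrogens and Cl2. Two bonds are in play: N3-C5 forms and C5-Cl2 breaks.

The step is a substitution of halide by a tertiary amine.

Now the height of the barrier. The forecaster thought the two isopropyl groups on N3 would hinder the incoming methyl and push the barrier up. It reasoned that the amide carbonyl one carbon away should also make the nitrogen slightly less nucleophilic. The forecaster argued that other features should pull the opposite way. It reasoned that a large, polarisable molecule could ease the barrier, and that the nitrogen-hydrogen of the amide could attract the departing chloride. It reasoned that the dipoles of the triazole ring and the amide group might help as well. The forecaster concluded that these pushes and pulls should roughly cancel, leaving a barrier a little below that of a simple amine.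

On geometry, the forecaster expected a late transition state with C5-Cl2 greatly stretched. It reasoned that the branched groups should keep N3-C5 somewhat longer than in unhindered amines.

Now let us turn to the calculation.

OrbMol v2 (a neural network potential) provided both geometries and energies. The zero is the isolated molecules, with gas-phase electronic energy, except where stated.

The reactants face a barrier that comes to 36.8 kcal/mol. The blind forecast of 27.0 kcal/mol for the barrier came out 9.8 kcal/mol too low. The path was traced from a single starting conformer.

Next, the nitrogen side. The product carries N3-C5 at 1.50 Å at the end of the path. The transition state has an N3-C5 separation of 1.98 Å in the transition state. The guess of 2.02 Å for N3-C5 lay 0.04 Å too long.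

Before the other bond, a word on terms: GFN2-xTB yielded both the charges and the Wiberg bond orders. The transition state shows a bond order of 0.42 for N3-C5 at the transition state, beside a bond order of 0.49 for C5-Cl2. The three reacting atoms form an angle N3-C5-Cl2 of 160° in the transition structure. Charge moves between the two partners: the substrate has given up charge at the saddle point, and the chloromethane has taken up charge at the saddle point.

Finally, the leaving side. The chloromethane has C5-Cl2 at 1.79 Å at the path's reactant end, set beside C5-Cl2 at 2.33 Å at the transition state. The forecast of 2.40 Å for C5-Cl2 ended up 0.07 Å too long. The potential stands in for ωB97M-V in def2-TZVPD.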